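In `C[c:1]1[n:3][cH:10][cH:9][n:7][n:8]1` a methyl group sits on C1 and a hydrogen on C9, and these two carbons of the six-membered ring have two ring atoms between them on either side. In `C1CC([CH:11]=[CH2:5])C1` a cyclobutyl group and a hydrogen sit on C11, and C5 is a terminal methylene. The product is `C[C@:1]12[N:3]=[CH:10][C@H:9]([N:7]=[N:8]1)[CH2:5][C@@H:11]2C1CCC1`.

The step drawn here, read from left to right, is a Diels-Alder reaction of an azine with an alkene.

Which bonds are new? Two bonds form, C1-C11 and C9-C5. The alkene end with the cyclobutyl group joins the ring carbon with the methyl group, and the methylene end joins the ring carbon with the hydrogen.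

Which bonds change their drawn order? C11-C5 drops to a single bond. In the ring, C1-N3, C1-N8, N7-C9 and C10-C9 each drop to a single bond, while N8-N7 and N3-C10 each rise to a double bond.

What skeleton results? C1 and C9 are the bridgeheads of a bicyclic skeleton with three bridges of two atoms each: two nitrogens, a nitrogen and a carbon, and two carbons. C1 is bonded to the methyl carbon, N3, N8 and C11. C9 is bonded to its hydrogen, C10, N7 and C5.

Which atoms are stereocentres in the product? C1, C9 and C11 are each drawn as one.

Both levels are run on one set of geometries, from B3LYP-D3(BJ)/def2-SVP; by reaction energy is meant the difference between the separate, relaxed molecules of the two sides; the energies are electronic, in the gas phase. This step's reaction energy is -14.6 kcal/mol at B3LYP-D3(BJ)/def2-SVP and -18.6 kcal/mol at ωB97M-V/def2-TZVP; the shift is -4.0 kcal/mol. In this class, with 586 steps counted, the shift has its median at -3.8 kcal/mol; -5.1 kcal/mol to -2.7 kcal/mol holds eight of ten; among those counted, this step lies inside that span. With a further step of this class in hand, the estimate of the reaction energy at ωB97M-V/def2-TZVP is the value at B3LYP-D3(BJ)/def2-SVP less 3.8 kcal/mol, allowing 1.3 kcal/mol, that span's farthest reach from its median; it is the shift's spread that the margin measures: how near either level comes to the true value is another matter. Applied to this step, the rule turns -14.6 kcal/mol into -18.4 kcal/mol (less 3.8 kcal/mol); the value computed at ωB97M-V/def2-TZVP is -18.6 kcal/mol, 0.2 kcal/mol away, inside the margin.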